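`CC(=O)[C:3]#[N+:8][O-:4].C/[CH:2]=[CH:1]\C#N`

What has to change for these two molecules to become one? Two bonds form, C3-C2 and O4-C1. Nothing breaks outright. In the drawn structures C2-C1 drops to a single bond and C3-N8 drops to a double bond. The partners are `CC(=O)[C:3]#[N+:8][O-:4]`, which carries an acetyl group on C3 and a formal negative charge on O4, and `C/[CH:2]=[CH:1]\C#N`, whose C1 bears the cyano group and whose C2 bears a methyl group. The product is `CC(=O)[C:3]1=[N:8][O:4][C@H:1](C#N)[C@@H:2]1C`, with the cyano group next to the ring oxygen and the methyl group next to C3. At the saddle point the reacting atoms form a ring of five atoms: C3, N8, O4, C1 and C2.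

How high is the climb to that saddle point? A number means nothing until its convention is fixed. Here the level is B3LYP-D3(BJ)/def2-SVP in the gas phase and the energies are given in electronic energy, unless something else is named; a barrier is counted from the separated molecules. The saddle point and the minima on both sides were optimised at that level, and every other level named below is a single point on those geometries. At the geometry's own level the calculation finds a 6.7 kcal/mol barrier in electronic energy above the separated molecules at B3LYP-D3(BJ)/def2-SVP in the gas phase. What lies on the product side? The same calculation yields a reaction energy of -37.9 kcal/mol in electronic energy between the separate, relaxed molecules of the two sides at B3LYP-D3(BJ)/def2-SVP in the gas phase.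

How much of this barrier belongs to the molecules, and how much to the level chosen? The sceptic asks for each level in turn, beginning with the two other basis sets beside the geometry's own. On those geometries the next level has a 5.3 kcal/mol barrier in electronic energy above the separated molecules at B3LYP-D3(BJ)/6-31G(d)//B3LYP-D3(BJ)/def2-SVP in the gas phase. Set against the starting level, in electronic energy in the gas phase, the change from B3LYP-D3(BJ)/def2-SVP to B3LYP-D3(BJ)/6-31G(d)//B3LYP-D3(BJ)/def2-SVP lowers the barrier, counted from the separated molecules, by 1.4 kcal/mol. What does the third basis set give? On the same geometries the result is a 9.5 kcal/mol barrier in electronic energy above the separated molecules at B3LYP-D3(BJ)/def2-TZVP//B3LYP-D3(BJ)/def2-SVP in the gas phase, and in electronic energy in the gas phase, the change from B3LYP-D3(BJ)/def2-SVP to B3LYP-D3(BJ)/def2-TZVP//B3LYP-D3(BJ)/def2-SVP raises the barrier, counted from the separated molecules, by 2.8 kcal/mol. The product side there has a reaction energy of -33.7 kcal/mol in electronic energy between the separate, relaxed molecules of the two sides at B3LYP-D3(BJ)/def2-TZVP//B3LYP-D3(BJ)/def2-SVP in the gas phase.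

Next comes the second functional, again one basis set after the other. On those geometries the answer is a 7.0 kcal/mol barrier in electronic energy above the separated molecules at PBE0-D3(BJ)/def2-SVP//B3LYP-D3(BJ)/def2-SVP in the gas phase. As for the shift, in electronic energy in the gas phase, the change from B3LYP-D3(BJ)/def2-SVP to PBE0-D3(BJ)/def2-SVP//B3LYP-D3(BJ)/def2-SVP moves the barrier, counted from the separated molecules, by 0.3 kcal/mol, which counts as about the same. With the other basis set the computed value is a 9.2 kcal/mol barrier in electronic energy above the separated molecules at PBE0-D3(BJ)/def2-TZVP//B3LYP-D3(BJ)/def2-SVP in the gas phase, and in electronic energy in the gas phase, the change from B3LYP-D3(BJ)/def2-SVP to PBE0-D3(BJ)/def2-TZVP//B3LYP-D3(BJ)/def2-SVP raises the barrier, counted from the separated molecules, by 2.5 kcal/mol.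

One level remains. What does it make of the same step? It returns a 13.9 kcal/mol barrier in electronic energy above the separated molecules at ωB97X-D/def2-TZVP//B3LYP-D3(BJ)/def2-SVP in the gas phase, beside a reaction energy of -40.5 kcal/mol in electronic energy between the separate, relaxed molecules of the two sides at ωB97X-D/def2-TZVP//B3LYP-D3(BJ)/def2-SVP in the gas phase. Against the geometry's own level, in electronic energy in the gas phase, the change from B3LYP-D3(BJ)/def2-SVP to ωB97X-D/def2-TZVP//B3LYP-D3(BJ)/def2-SVP raises the barrier, counted from the separated molecules, by 7.2 kcal/mol.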